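`CO[C:2]([O:7][CH2:1][C:5](c1ccc(C(F)(F)F)cc1)=[CH2:3])=[S:8]>>CO[C:2](=[O:7])[S:8][CH2:3][C:5](c1ccc(C(F)(F)F)cc1)=[CH2:1]`

`CO[C:2]([O:7][CH2:1][C:5](c1ccccc1)=[CH2:3])=[S:8]>>CO[C:2](=[O:7])[S:8][CH2:3][C:5](c1ccccc1)=[CH2:1]`

Taken from left to right as drawn, each of the two reactions is a [3,3] rearrangement of an O-allylic thiono compound to the S-allylic thiolo compound, drawn as one step.

The single change between the two structures is one substituent on the benzene ring: where the phenyl member has a hydrogen, the 4-(trifluoromethyl)phenyl member has a trifluoromethyl group, at the ring position opposite the bond to C5. On the left-hand side of each reaction stands the thiono compound: C2 carries a double bond to S8 and a single bond to O7, O7 is tied to the methylene carbon C1, C1 is tied to C5, and C5 carries a double bond to the methylene end C3. On the right-hand side stands the thiolo compound: C2 carries a double bond to O7 and a single bond to S8, S8 is tied to C3, C3 is tied to C5, and C5 carries a double bond to the methylene end C1. The right-hand side has a new bond, S8-C3, and O7-C1 is lost. C2-O7 rises to a double bond, and S8-C2 drops to a single bond. C1-C5 rises to a double bond, and C5-C3 drops to a single bond. On each side the benzene ring sits on C5, an atom whose own bonds change, and next to C1 and C3, the carbons at the bonds that break and form. The trifluoromethyl group itself is further off, with the whole ring between it and that carbon.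

Both reaction energies are defined alike: the difference between the reactant and the product, each at its lowest located minimum, with the left-hand side subtracted; neither the kind of energy nor the medium changes: each number is an electronic reaction energy in the gas phase; the same structures, those optimised at B3LYP-D3(BJ)/def2-SVP, are used at both levels; two reaction energies within 1.0 kcal/mol of each other are too close to call; otherwise the more negative one is named as the lower.

At M06-2X/def2-TZVP, -16.1 kcal/mol is computed as the reaction energy of the 4-(trifluoromethyl)phenyl member, -14.5 kcal/mol as that of the phenyl member, so that the 4-(trifluoromethyl)phenyl member lies 1.6 kcal/mol lower.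

The 4-(trifluoromethyl)phenyl member has a reaction energy of -18.3 kcal/mol at ωB97M-V/def2-TZVP, the phenyl member one of -16.6 kcal/mol: the 4-(trifluoromethyl)phenyl member is lower in reaction energy by 1.7 kcal/mol.

The difference, the phenyl member's reaction energy less the 4-(trifluoromethyl)phenyl member's, is itself a reaction energy: that of a formal exchange, the phenyl member's reaction run forwards and the 4-(trifluoromethyl)phenyl member's run backwards.

From M06-2X/def2-TZVP to ωB97M-V/def2-TZVP, -2.2 kcal/mol is the shift of the 4-(trifluoromethyl)phenyl member's reaction energy and -2.1 kcal/mol that of the phenyl member's; the difference reads +1.6 kcal/mol at M06-2X/def2-TZVP and +1.7 kcal/mol at ωB97M-V/def2-TZVP and so changes by 0.1 kcal/mol.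

In this class, where 155 pairs of 135 reactions are counted, a reaction energy shifts by 1.6 kcal/mol in the median, a difference by 0.2 kcal/mol (sizes only); eight in ten differences change by 0.5 kcal/mol at most; a lower member is named at M06-2X/def2-TZVP in 78 pairs; at ωB97M-V/def2-TZVP that member stays lower in 63, gives way in none, and the call is too close in 15; this pair is one of the pairs counted for the class.

On a further pair from this class, carry the difference at M06-2X/def2-TZVP over unchanged; eight times out of ten the difference at ωB97M-V/def2-TZVP lies within 0.5 kcal/mol of that; the lower member stays the lower in 63 of 78 pairs that can be ranked; single reaction energies are shifted at least twice as much, 1.6 kcal/mol against 0.2 kcal/mol in the median; the 0.5 kcal/mol reflects how the differences scatter, not how accurate either level is.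

This pair's own difference changes by 0.1 kcal/mol between the two settings, within the rule's 0.5 kcal/mol; the 4-(trifluoromethyl)phenyl member stays the lower member, at M06-2X/def2-TZVP and at ωB97M-V/def2-TZVP.

How often such an estimate holds was counted on some computed cases of the class; for further cases it may hold less often.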